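The reaction as drawn is `CC(N)[C:3]1(N)[CH2:1][O:5][CH2:8]1>>CC(N)[C:3](N)=[CH2:8].[O:5]=[CH2:1]`. Of the three places on the path, at which is the ring oxygen of the oxetane most negative?

The reactant `CC(N)[C:3]1(N)[CH2:1][O:5][CH2:8]1` is an oxetane whose ring carbon opposite the oxygen bears an amino group and an aminoethyl side chain. The ring opens into the enamine `CC(N)[C:3](N)=[CH2:8]` and formaldehyde `[O:5]=[CH2:1]`: C3-C1 breaks and C8-O5 breaks. For the far side of the path, at the product end of the path the product molecules lie side by side in one complex.

Atom by atom, the IAO charge, at B3LYP-D3(BJ)/def2-SVP, in e at the reactant end of the path, then at the transition state, then at the product end: C3 0.11, 0.02, 0.14; C8 -0.03, -0.04, -0.43; O5 -0.42, -0.55, -0.38; C1 -0.03, 0.11, 0.15. O5 is the ring oxygen, flanked in the oxetane by two methylene groups and drawn in the product as the carbonyl oxygen of formaldehyde; at the transition state O5 is more negative than at the reactant end of the path, by 0.13 e, and than at the product end, by 0.17 e. C1 is the methylene carbon that stays bonded to O5 and leaves as the carbon of formaldehyde, and on the way to the transition state C1 has become more positive by 0.14 e: the largest such shift among the labelled atoms.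

Again reactant end, transition state, product end of the path: the Wiberg orders (IAO basis, at B3LYP-D3(BJ)/def2-SVP) of the bonds that change: C3-C1 0.96, 0.47, 0.02; C8-O5 0.96, 0.37, 0.03; C3-C8 0.98, 1.25, 1.72; C1-O5 0.96, 1.32, 1.92. Over the bonds that form or break (C3-C1 and C8-O5), and not over those that only change their order, the synchronicity at the transition state comes to 0.90; at 1 all of them would have gone through the same share of their change in bond order. Reactant end of the path, transition state, product end: in that order, the sum of the Wiberg orders of the changing bonds that end at one atom: O5 (C8-O5 and C1-O5): 1.92, 1.69, 1.95, the transition state's the lowest of the three; C1 (C3-C1 and C1-O5): 1.92, 1.79, 1.94, the transition state's the lowest of the three. Of every 100 labelled atoms, in the steps computed for this set as this one was, that have two or more changing bonds and are more negative at the transition state than at either end of the path, the sum of these bonds' orders is lowest at the transition state, by 0.10 or more against both ends, in 95, neither lowest nor highest by that much in 5, and highest in 0; O5 is one of the 95 with the lowest sum at the transition state.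

The reacting atoms C3, C1, O5 and C8 form a ring of four atoms at the transition state. For the cleavage of the oxetane into the enamine and formaldehyde the calculation gives a 70.7 kcal/mol barrier in electronic energy above the minimum at the reactant end of the path at ωB97M-V/def2-TZVP//B3LYP-D3(BJ)/def2-SVP in the gas phase.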